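Let me read the structures before anything else. The vinyl member is drawn like this: `C=C[N:7]=[N+:3]=[N-:8].N#C[C:9](C#N)=[CH2:2]>>C=C[N:7]1[N:3]=[N:8][C:9](C#N)(C#N)[CH2:2]1`. The alkene `[CH2:2]=[C:9](C#N)C#N` has two cyano groups on C9. C2 carries two hydrogens. The azide `C=C[N:7]=[N+:3]=[N-:8]` has its vinyl group on N7. N8 sits bare at the end of the chain, with N3 between them. Two bonds form: N7-C2 and N8-C9. I keep all of that fixed and change one group. The ethyl member uses the azide `CC[N:7]=[N+:3]=[N-:8]` and gives `CC[N:7]1[CH2:2][C:9](C#N)(C#N)[N:8]=[N:3]1`. The group that varies stands directly on N7, an atom that gains a bond.

Now the expectation from the structures. The forecaster reasoned that the two cyano groups would make the alkene strongly electron-poor. The forecaster argued that an azide should meet such an alkene through a lower barrier if it donates well and gives up no conjugation on the way to the transition state. The forecaster thought the ethyl group would donate inductively and would lose nothing as N7 bonds to C2. The forecaster reasoned that the vinyl group would share the lone pair on N7 with its double bond. It expected part of that sharing to be lost at the transition state. It also expected the vinyl azide to be the weaker donor. The forecaster concluded that the ethyl member would have the lower barrier and would lie below the vinyl member by a definite gap.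

Energies are given in electronic energy at ωB97M-V/def2-TZVP//B3LYP-D3(BJ)/def2-SVP in the gas phase and a barrier is counted from the separated molecules, unless something else is named. The blind forecast that the ethyl member would have the lower barrier holds: the barrier in electronic energy above the separated molecules at ωB97M-V/def2-TZVP//B3LYP-D3(BJ)/def2-SVP in the gas phase for the vinyl member, 16.0 kcal/mol, is higher than that for the ethyl member, 12.1 kcal/mol. As for the size of the gap, the blind forecast of 1.5 kcal/mol for the gap by which the ethyl member would lie below the other, both barriers taken in electronic energy above the separated molecules at ωB97M-V/def2-TZVP//B3LYP-D3(BJ)/def2-SVP in the gas phase, came out 2.4 kcal/mol too small. In the calculation, the barrier in electronic energy above the separated molecules at ωB97M-V/def2-TZVP//B3LYP-D3(BJ)/def2-SVP in the gas phase of the vinyl member lies 3.9 kcal/mol above that of the ethyl member.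

I move on to the transition states. The bond orders are of Wiberg's kind, in the IAO basis and the charges are IAO charges, at B3LYP-D3(BJ)/def2-SVP. N7 carries the group, and I ask about its new bond to C2 now. The vinyl member shows lengths of 1.92 Å for N7-C2 and 2.43 Å for N8-C9 at the transition state of the vinyl member. The ethyl member shows lengths of 1.90 Å for N7-C2 and 2.47 Å for N8-C9 at the transition state of the ethyl member. The two members are about the same in the N7-C2 distance, the charge on N8, the charge on C2 and the charge on C9, all at the transition state.

Then I take the other new bond, N8-C9. N8-C9 at the transition state of the ethyl member, 2.47 Å, is longer than that bond at the transition state of the vinyl member, 2.43 Å. I compare the two bonds inside each member. At the transition state of the vinyl member, N7-C2 is further along than N8-C9, and at the transition state of the ethyl member, N8-C9 is less advanced than N7-C2. On the place along the path, the transition state is early in both members.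

Back to the atom that holds the group: the charge on N7 at the transition state of the vinyl member, -0.12 e, is more positive than that at the transition state of the ethyl member, -0.15 e.

I follow both paths to the ring at the end: the reaction energy in electronic energy between the separate, relaxed molecules of the two sides at ωB97M-V/def2-TZVP//B3LYP-D3(BJ)/def2-SVP in the gas phase for the ethyl member, -22.7 kcal/mol, and that for the vinyl member, -22.8 kcal/mol, are about the same.

One last pair of barriers remains: the barrier in electronic energy above the separated molecules at B3LYP-D3(BJ)/def2-SVP in the gas phase for the ethyl member, 7.4 kcal/mol, is lower than that for the vinyl member, 10.7 kcal/mol.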